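The bonds to make in `CC[N+:2](=[CH2:5])[O-:6].COC(=O)[C:7]#[N:4]>>CC[N:2]1[CH2:5][N:4]=[C:7](C(=O)OC)[O:6]1` are C5-N4, which joins the methylene carbon of one molecule to the cyano nitrogen of the other, and O6-C7, which joins the oxygen of the first molecule to the cyano carbon of the second. Neither molecule loses an atom; the bonds that give way are multiple bonds: C5-N2 drops to a single bond, and N4-C7 goes from a triple to a double bond. The first molecule is a nitrone. Its N2 has a formal positive charge and holds three groups: an ethyl group, the methylene carbon C5 through a double bond, and O6, which has a formal negative charge. C5 bears two hydrogens and nothing else. The second molecule is methyl cyanoformate. Its C7 is attached directly to the carbonyl carbon of a methyl ester, and N4 is the bare end of the cyano group. In the product, the formal charges on N2 and O6 are gone. What is new in this molecule is an uncharged ring of five atoms. 32 reactions that we have computed ourselves make up a card (the numbers of one class's reactions, counted together) of this reaction's class: each is, as drawn, a 1,3-dipolar cycloaddition of a nitrone to a nitrile; they all pair a nitrone with a cyanoformate ester, a carbamoyl cyanide, a sulfonyl cyanide or an N,N-disubstituted cyanamide. Measured from the separated molecules, every barrier here is an electronic energy at ωB97M-V/def2-TZVP//B3LYP-D3(BJ)/def2-SVP in the gas phase. From 3.2 kcal/mol to 12.9 kcal/mol run the middle eight tenths of the card's barriers; the median of all is 7.8 kcal/mol. How far the median of the others carries as an estimate, the members show: left out in turn and given it, they are missed by 3.6 kcal/mol on the mean; for 19% of them it lies within two kcal/mol. This reaction's own estimate, made without it, is 7.4 kcal/mol. This reaction's calculated barrier is 8.3 kcal/mol. That lies inside the span of the card's middle eight tenths. By 0.9 kcal/mol the estimate is too low: a miss smaller than the card's mean error, 3.6 kcal/mol. At the saddle point, the card has C5-N4 between 1.98 Å and 2.14 Å in eight of ten reactions and estimates 2.07 Å; calculated: 2.01 Å; the card has O6-C7 between 1.76 Å and 1.98 Å in eight of ten reactions and estimates 1.82 Å; calculated: 1.86 Å.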